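How can one saddle point have several barriers, and which number is the barrier for this step?

Start with the step as drawn: `FC(F)(F)[C:10]1=[C:6](Cl)[C:1](=[O:5])[C:3](=[O:7])[O:9]1>>[O+:7]#[C-:3].FC(F)(F)[C:10](=[O:9])[C:6](Cl)=[C:1]=[O:5]`. Two bonds break, O9-C3 and C3-C1, and both belong to C3, which leaves with O7 as `[C-:3]#[O+:7]`. C3-O7 ends as a triple bond in that small molecule. O9-C10 rises to a double bond, which gives the carbonyl group next to the trifluoromethyl group in `[O:5]=[C:1]=[C:6](Cl)[C:10](=[O:9])C(F)(F)F`. C1-C6 rises to a double bond, and C6-C10 drops to a single bond. The ring of `[O:7]=[C:3]1[O:9][C:10](C(F)(F)F)=[C:6](Cl)[C:1]1=[O:5]` has five atoms, and `[O:5]=[C:1]=[C:6](Cl)[C:10](=[O:9])C(F)(F)F` has no ring. The trifluoromethyl group stays on C10 and the chlorine stays on C6. The step drawn here, read from left to right, is a loss of carbon monoxide from a furan-2,3-dione to an alpha-oxoketene.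

The structures now hand us the questions. How high does the path climb between these two ends? Does the answer stay one number when we change the kind of energy, the level of theory or the medium? And where does the step end up relative to its start?

Before any number, we need a convention: unless something else is named, an energy here is an electronic energy at ωB97M-V/def2-TZVP on geometries from B3LYP-D3(BJ)/def2-SVP in the gas phase, and a barrier is counted from the reactant at its lowest located minimum. On that convention the step has a 27.5 kcal/mol barrier in electronic energy above the reactant at its lowest located minimum at ωB97M-V/def2-TZVP//B3LYP-D3(BJ)/def2-SVP in the gas phase.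

That figure is one rung. Now walk up from the bare electronic energy, keeping the same saddle point and the same reactant. Include the zero-point energy and the calculation arrives at a 24.8 kcal/mol barrier in electronic energy with zero-point energy above the reactant at its lowest located minimum at ωB97M-V/def2-TZVP//B3LYP-D3(BJ)/def2-SVP in the gas phase. The enthalpy gives a 25.5 kcal/mol barrier in enthalpy above the reactant at its lowest located minimum at ωB97M-V/def2-TZVP//B3LYP-D3(BJ)/def2-SVP in the gas phase. The next kind is free energy, and its harmonic form yields a 24.0 kcal/mol barrier in free energy (harmonic, 1 atm) above the reactant at its lowest located minimum at ωB97M-V/def2-TZVP//B3LYP-D3(BJ)/def2-SVP in the gas phase. A different treatment of the low modes brings a 24.1 kcal/mol barrier in free energy (low modes after Grimme, 1 atm) above the reactant at its lowest located minimum at ωB97M-V/def2-TZVP//B3LYP-D3(BJ)/def2-SVP in the gas phase. The standard state of a dissolved species is the fixed reference concentration at which its free energy is quoted. Quoted at that reference, the harmonic form stands at a 24.0 kcal/mol barrier in free energy (harmonic, 1 M) above the reactant at its lowest located minimum at ωB97M-V/def2-TZVP//B3LYP-D3(BJ)/def2-SVP in the gas phase. The treatment of the low modes, at the same reference, stands at a 24.1 kcal/mol barrier in free energy (low modes after Grimme, 1 M) above the reactant at its lowest located minimum at ωB97M-V/def2-TZVP//B3LYP-D3(BJ)/def2-SVP in the gas phase.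

Now return to electronic energy, keep the geometries, and vary only the level of theory. The barrier in electronic energy above the reactant at its lowest located minimum in the gas phase, always with the saddle point and the minima on both sides as optimised at B3LYP-D3(BJ)/def2-SVP, comes to 27.7 kcal/mol at B3LYP-D3(BJ)/def2-SVP, 27.3 kcal/mol at B3LYP/6-31G(d), 26.6 kcal/mol at M06-2X/6-311+G(d,p), 30.0 kcal/mol at M06-2X/6-31G(d) and 27.5 kcal/mol at ωB97M-V/def2-TZVP. Each of those can also be read as a shift against the level that produced the geometries. First, going from B3LYP-D3(BJ)/def2-SVP to B3LYP/6-31G(d)//B3LYP-D3(BJ)/def2-SVP, in electronic energy in the gas phase, moves the barrier, counted from the reactant at its lowest located minimum, by 0.4 kcal/mol, which counts as about the same. Next, going from B3LYP-D3(BJ)/def2-SVP to M06-2X/6-311+G(d,p)//B3LYP-D3(BJ)/def2-SVP, in electronic energy in the gas phase, lowers the barrier, counted from the reactant at its lowest located minimum, by 1.1 kcal/mol. Then, going from B3LYP-D3(BJ)/def2-SVP to M06-2X/6-31G(d)//B3LYP-D3(BJ)/def2-SVP, in electronic energy in the gas phase, raises the barrier, counted from the reactant at its lowest located minimum, by 2.4 kcal/mol.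

The medium comes last among the settings. Does the height stay put once a continuum surrounds the molecule? Four continuum treatments are on hand. Going from the gas phase to a conductor-like polarizable continuum model of acetonitrile at B3LYP-D3(BJ)/def2-SVP, in electronic energy, raises the barrier, counted from the reactant at its lowest located minimum, by 1.7 kcal/mol. With the second model of that solvent, going from the gas phase to the SMD (solvation model based on density) continuum model of acetonitrile at B3LYP-D3(BJ)/def2-SVP, in electronic energy, raises the barrier, counted from the reactant at its lowest located minimum, by 3.0 kcal/mol. For the other solvent, going from the gas phase to a conductor-like polarizable continuum model of toluene at B3LYP-D3(BJ)/def2-SVP, in electronic energy, moves the barrier, counted from the reactant at its lowest located minimum, by 0.9 kcal/mol, which counts as about the same. And for its second model, going from the gas phase to the SMD (solvation model based on density) continuum model of toluene at B3LYP-D3(BJ)/def2-SVP, in electronic energy, raises the barrier, counted from the reactant at its lowest located minimum, by 1.9 kcal/mol.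

Finally, where does the step lead? The step has an 18.4 kcal/mol reaction energy in electronic energy between the minima at the two ends of the path at B3LYP-D3(BJ)/def2-SVP in the gas phase. The reaction shows a 12.5 kcal/mol reaction energy in electronic energy between the minima at the two ends of the path at ωB97M-V/def2-TZVP//B3LYP-D3(BJ)/def2-SVP in the gas phase.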